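`N#CC[N:9]=[N+:4]=[N-:7].C[C:3](C)=[CH2:2]`

I start with the ring. Five reacting atoms close it at the saddle point: N9, N4, N7, C2, C3. Three come from the azide `N#CCN=[N+]=[N-]`, two from the alkene `C=C(C)C`.

Let me place the groups. With labels the azide is `N#CC[N:9]=[N+:4]=[N-:7]`. N9 carries the cyanomethyl group. N4 is the middle nitrogen and bears the formal positive charge. N7 is the terminal nitrogen and bears the formal negative charge. The alkene is `C[C:3](C)=[CH2:2]`. C3 carries both methyl groups. C2 is the methylene end.

Now the bonds. N9-C3 forms. N7-C2 forms. C3-C2 drops to a single bond. N9-N4 drops to a single bond. That gives the product `C[C:3]1(C)[N:9](CC#N)[N:4]=[N:7][CH2:2]1`, where the substituted nitrogen sits next to the carbon with the two methyl groups. Good. The step is fixed.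

The saddle point and the minima on both sides were optimised at B3LYP-D3(BJ)/def2-SVP. The three remaining levels are single points on those structures.

What is open? How high is the barrier? By how much does the number differ when the level is changed? I need a convention for the energies before I go on: what follows is electronic energy at B3LYP-D3(BJ)/def2-SVP in the gas phase wherever nothing else is named, with each barrier counted from the separated molecules.

Shifts come before the barriers. I take the levels one by one. Start with the Minnesota level: in electronic energy in the gas phase, the change from B3LYP-D3(BJ)/def2-SVP to M06-2X/6-311+G(d,p)//B3LYP-D3(BJ)/def2-SVP raises the barrier, counted from the separated molecules, by 5.4 kcal/mol. Then the next one: in electronic energy in the gas phase, the change from B3LYP-D3(BJ)/def2-SVP to PBE0-D3(BJ)/def2-TZVP//B3LYP-D3(BJ)/def2-SVP raises the barrier, counted from the separated molecules, by 3.6 kcal/mol. Then the range-separated one: in electronic energy in the gas phase, the change from B3LYP-D3(BJ)/def2-SVP to ωB97X-D/def2-TZVP//B3LYP-D3(BJ)/def2-SVP raises the barrier, counted from the separated molecules, by 8.3 kcal/mol.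

Now the barriers themselves, same order. My starting point is a 12.2 kcal/mol barrier in electronic energy above the separated molecules at B3LYP-D3(BJ)/def2-SVP in the gas phase. The single point that comes next yields a 17.6 kcal/mol barrier in electronic energy above the separated molecules at M06-2X/6-311+G(d,p)//B3LYP-D3(BJ)/def2-SVP in the gas phase. After that I have a 15.8 kcal/mol barrier in electronic energy above the separated molecules at PBE0-D3(BJ)/def2-TZVP//B3LYP-D3(BJ)/def2-SVP in the gas phase. The final entry is a 20.5 kcal/mol barrier in electronic energy above the separated molecules at ωB97X-D/def2-TZVP//B3LYP-D3(BJ)/def2-SVP in the gas phase.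

What about the reaction energy across the same levels? The geometry's own level has a -30.1 kcal/mol reaction energy in electronic energy between the separate, relaxed molecules of the two sides at B3LYP-D3(BJ)/def2-SVP in the gas phase. Next I note a -34.3 kcal/mol reaction energy in electronic energy between the separate, relaxed molecules of the two sides at M06-2X/6-311+G(d,p)//B3LYP-D3(BJ)/def2-SVP in the gas phase. Then there is a -32.1 kcal/mol reaction energy in electronic energy between the separate, relaxed molecules of the two sides at PBE0-D3(BJ)/def2-TZVP//B3LYP-D3(BJ)/def2-SVP in the gas phase. The list closes with a -30.2 kcal/mol reaction energy in electronic energy between the separate, relaxed molecules of the two sides at ωB97X-D/def2-TZVP//B3LYP-D3(BJ)/def2-SVP in the gas phase.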